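The bonds to make and break are read off `O=C(C(F)(F)F)[C:7]1=[CH:2][C@@H:9](c2ccccc2)[N:6]=[N:3][CH2:4]1>>O=C(C(F)(F)F)[C:7](/[CH:2]=[CH:9]\c1ccccc1)=[CH2:4].[N:6]#[N:3]`: C9-N6 and C4-N3 break, and the two nitrogens leave the ring as a molecule of their own. Start with the six-membered ring as drawn. Going round it, C7 carries the trifluoroacetyl group and is double-bonded to C2; C2 joins C9, which bears the phenyl group and one hydrogen; C9 joins N6; N6 is double-bonded to N3; N3 joins C4, a methylene; and C4 is bonded to C7, which completes the ring.

One molecule goes in and two come out. Two bonds break, and none forms between atoms that were apart. The rest is bookkeeping among bonds already there. N3-N6 rises to a triple bond. C9-C2 rises to a double bond. C7-C4 rises to a double bond. C2-C7 drops to a single bond. Read along the carbon chain, C4, C7, C2 and C9 end up as a diene, with the methylene end at C4, the phenyl group at C9 and the ketone still on C7.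

Two details on the drawing deserve a note. C9 is a stereocentre in the ring and stops being one in the product. The C9-C2 double bond of the product is drawn cis, with C7 and the phenyl group on the same side. The trifluoroacetyl group and the phenyl ring come through unchanged as drawn. For anyone planning to make this diene, the question is how high the climb to lose nitrogen is.

Energies are electronic, at B3LYP-D3(BJ)/def2-SVP; the barrier is counted from the minimum at the reactant end of the path; each number in a solvent rests on single points at the gas-phase geometries and is set against the gas phase; 0.5 kcal/mol or less counts as about the same. The calculation gives a barrier of 7.3 kcal/mol in the gas phase for this step. With the conductor-like model, acetonitrile raises the barrier by 1.9 kcal/mol; toluene raises it by 1.1 kcal/mol. With SMD, acetonitrile raises the barrier by 2.8 kcal/mol; toluene raises it by 1.4 kcal/mol. For acetonitrile SMD leaves the barrier 0.9 kcal/mol above the conductor-like model's, the larger of the two gaps between the models. The charges are IAO charges. The labelled atoms are the four ring carbons C2, C4, C7 and C9 and the two ring nitrogens N3 and N6 as drawn: at them C9-N6 and C4-N3 break, N3-N6 rises to a triple bond, C9-C2 and C7-C4 each rise to a double bond, and C2-C7 drops to a single bond. At the transition state the labelled atoms bear about as much charge, signs aside, as at the reactant end of the path. Take 100 steps computed alike whose labelled atoms bear about as much charge, signs aside, at the transition state: acetonitrile in the conductor-like model lowers the barrier in 46 of them, leaves it about the same in 36 and raises it in 18; this step is among the 18 with the higher barrier; in SMD acetonitrile raises this step's barrier.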